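`CC/[CH:1]=[N+:8](/C)[O-:2].C[CH:7]=[S:9]`

Take nothing on trust, the drawing included. Two bonds have to be made, C1-S9 and O2-C7, and the labelled equation is the place to check them: `CC/[CH:1]=[N+:8](/C)[O-:2].C[CH:7]=[S:9]>>CC[C@@H:1]1[N:8](C)[O:2][C@@H:7](C)[S:9]1`. Read it atom by atom. On the left, C1 carries an ethyl group and one hydrogen and is double-bonded to N8. N8 carries a methyl group and the formal positive charge, and O2, bonded to N8, carries the formal negative charge. In the second molecule, C7 carries a methyl group and one hydrogen and is double-bonded to S9. On the right, C1 is bonded to N8 and S9, O2 is bonded to N8 and C7, and C7 is bonded to S9. The labels pair C1 with S9 and O2 with C7. Nothing in the drawing comes apart: C1-N8 drops to a single bond, and S9-C7 drops to a single bond. The formal charges are gone from the right-hand side. The new ring holds one nitrogen, one oxygen, one sulfur and two carbons.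

The step drawn here, read from left to right, is a 1,3-dipolar cycloaddition of a nitrone to a thiocarbonyl group.

The drawing shows neither energies nor distances. From here on the calculation has to speak, and its terms need stating. What follows is electronic energy at B3LYP-D3(BJ)/def2-SVP in the gas phase wherever nothing else is named, with each barrier counted from the complex of the two partners. Bond orders are Wiberg bond orders in the IAO basis. The path runs in one stage. Its transition state has the endo shape.

Now the checks, one at a time. Where on the way does the transition state stand? The transition state comes at 43% of the stretch of the path in which the bonds change. How do C1-S9 and O2-C7 look at that point? At 43% of the stretch of the path in which the bonds change the electronic energy at B3LYP-D3(BJ)/def2-SVP in the gas phase is 3.5 kcal/mol above the complex of the two partners, with C1-S9 at 2.60 Å (bond order 0.27), O2-C7 at 2.01 Å (0.39). And the height of that saddle point, counted from its proper zero? The calculation gives a barrier of 3.5 kcal/mol in electronic energy above the complex of the two partners at B3LYP-D3(BJ)/def2-SVP in the gas phase. Beside it stands a barrier of 4.8 kcal/mol in electronic energy above the complex of the two partners at ωB97M-V/def2-TZVP//B3LYP-D3(BJ)/def2-SVP in the gas phase.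

Taken over C1-S9 and O2-C7, how far has the bond order changed at the transition state? The two forming bonds have made 32% of their change in bond order at the transition state, on average: by that measure (under 40% early, over 60% late) it is early; where it lies on the way, in per cent of the stretch, is another measure.

Past the saddle point, where do C1 and S9, O2 and C7 stand? At 74% of the stretch of the path in which the bonds change the electronic energy at B3LYP-D3(BJ)/def2-SVP in the gas phase is 4.1 kcal/mol below the complex of the two partners, with C1-S9 at 2.32 Å (bond order 0.62), O2-C7 at 1.59 Å (0.79). The point at 74% of that stretch is not the path's end: its energy stands 13.5 kcal/mol above the minimum at the product end of the path. The step has a reaction energy in electronic energy between the minima at the two ends of the path at B3LYP-D3(BJ)/def2-SVP in the gas phase that comes to -17.6 kcal/mol.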